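Drawn: `C[CH:3]=[N+:8]=[N-:6].O=[N+]([O-])c1ccc(C[C:4]#[CH:9])cc1>>C[C@H:3]1[N:8]=[N:6][CH:9]=[C:4]1Cc1ccc([N+](=O)[O-])cc1`. C3 carries a methyl group and one hydrogen, and it is doubly bonded to N8, which is doubly bonded to the terminal N6. C4 carries a methylene group, and that methylene is joined to a para-nitrophenyl ring. C9 is the alkyne end and carries one hydrogen. C3-C4 and N6-C9 are the two new bonds, and they close a ring of five atoms: C3, N8, N6, C9 and C4. C3-N8 drops to a single bond. C4-C9 is drawn triple on the left and double on the right.

The step drawn here, read from left to right, is a 1,3-dipolar cycloaddition of a diazo compound to an alkyne.

The forecaster reasoned that C3 would be the nucleophilic end of the dipole and that N6 would be the electrophilic one. It reasoned that C9 would be the better site for C3, so joining C3 to C4 should run against the polarity match. The forecaster thought the methyl group should make the dipole reasonably reactive. The forecaster judged the alkyne ordinary, and it thought the nitrophenyl ring could pull only weakly on C4. The forecaster concluded that the mismatch should push the barrier up. For the energy of the whole step, the forecaster reasoned that swapping the triple bond and the cumulated dipole for two new sigma bonds should be strongly favourable. It expected a tetrahedral C3 to keep the release of energy moderate rather than large.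

Convention from here on: unless the sentence names something else, read every energy as electronic energy at ωB97M-V/def2-TZVP on geometries from B3LYP-D3(BJ)/def2-SVP in the gas phase and every barrier as measured from the separated molecules. The calculation gives a barrier that comes to 14.0 kcal/mol above the separated molecules, in electronic energy at ωB97M-V/def2-TZVP//B3LYP-D3(BJ)/def2-SVP in the gas phase for this saddle point. The blind forecast of 24.0 kcal/mol for the barrier in electronic energy above the separated molecules at ωB97M-V/def2-TZVP//B3LYP-D3(BJ)/def2-SVP in the gas phase turned out 10.0 kcal/mol too high.

The count so far starts at the separated molecules; the complex is the second starting point, with a barrier that comes to 18.4 kcal/mol above the complex of the two partners, in electronic energy at ωB97M-V/def2-TZVP//B3LYP-D3(BJ)/def2-SVP in the gas phase. For the gap between the two zeros, counted from the complex of the two partners the barrier in electronic energy at B3LYP-D3(BJ)/def2-SVP in the gas phase is 5.9 kcal/mol higher than counted from the separated molecules. The depth of the complex is no sharp number here: in a double-zeta basis close partners borrow each other's basis functions, and that lowers both the complex and the transition state by a few kcal/mol against the separated molecules.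

Next, the level of theory, on unchanged geometries. Keeping the structures of the saddle point and of the minima on both sides as B3LYP-D3(BJ)/def2-SVP gave them, the barrier in electronic energy above the separated molecules in the gas phase is 10.6 kcal/mol at B3LYP-D3(BJ)/def2-SVP, 9.0 kcal/mol at B3LYP-D3(BJ)/6-31G(d), 13.7 kcal/mol at ωB97X-D/6-311+G(d,p), 15.8 kcal/mol at ωB97X-D/def2-TZVP and 14.0 kcal/mol at ωB97M-V/def2-TZVP. Now each shift on its own. Going from B3LYP-D3(BJ)/def2-SVP to B3LYP-D3(BJ)/6-31G(d)//B3LYP-D3(BJ)/def2-SVP, in electronic energy in the gas phase, lowers the barrier, counted from the separated molecules, by 1.6 kcal/mol. Next, going from B3LYP-D3(BJ)/def2-SVP to ωB97X-D/6-311+G(d,p)//B3LYP-D3(BJ)/def2-SVP, in electronic energy in the gas phase, raises the barrier, counted from the separated molecules, by 3.1 kcal/mol. Likewise, going from B3LYP-D3(BJ)/def2-SVP to ωB97X-D/def2-TZVP//B3LYP-D3(BJ)/def2-SVP, in electronic energy in the gas phase, raises the barrier, counted from the separated molecules, by 5.2 kcal/mol.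

Solvent comes last, acetonitrile to start with: at B3LYP-D3(BJ)/def2-SVP, in electronic energy, a conductor-like polarizable continuum model of acetonitrile in place of the gas phase raises the barrier, counted from the separated molecules, by 1.4 kcal/mol. Also, at B3LYP-D3(BJ)/def2-SVP, in electronic energy, the SMD (solvation model based on density) continuum model of acetonitrile in place of the gas phase raises the barrier, counted from the separated molecules, by 1.2 kcal/mol. For toluene, at B3LYP-D3(BJ)/def2-SVP, in electronic energy, a conductor-like polarizable continuum model of toluene in place of the gas phase moves the barrier, counted from the separated molecules, by 0.9 kcal/mol: the two values count as about the same. Then, at B3LYP-D3(BJ)/def2-SVP, in electronic energy, the SMD (solvation model based on density) continuum model of toluene in place of the gas phase raises the barrier, counted from the separated molecules, by 1.1 kcal/mol.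

Now where the step leads. The step shows a reaction energy that comes to -58.9 kcal/mol between the separate, relaxed molecules of the two sides, in electronic energy at ωB97M-V/def2-TZVP//B3LYP-D3(BJ)/def2-SVP in the gas phase. The path has a reaction energy that comes to -54.4 kcal/mol between the minima at the two ends of the path, in electronic energy at ωB97M-V/def2-TZVP//B3LYP-D3(BJ)/def2-SVP in the gas phase. It also has a reaction energy that comes to -50.5 kcal/mol between the minima at the two ends of the path, in electronic energy at B3LYP-D3(BJ)/def2-SVP in the gas phase. The blind forecast of -36.0 kcal/mol for the reaction energy in electronic energy between the separate, relaxed molecules of the two sides at ωB97M-V/def2-TZVP//B3LYP-D3(BJ)/def2-SVP in the gas phase turned out 22.9 kcal/mol too high.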